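`CC/[N:4]=[CH:7]/[N:1](C)[C:5](C)=O>>CC[N:4](/[CH:7]=[N:1]/C)[C:5](C)=O`

`CC/[N:4]=[C:7](\c1ccoc1)[N:1](C)[C:5](C)=O>>CC[N:4](/[C:7](c1ccoc1)=[N:1]/C)[C:5](C)=O`

As drawn, from left to right, either reaction is a 1,3-shift of an acyl group between the two nitrogens of an amidine.

What stays the same in both reactions is the reacting core. Each reactant is an amidine bearing an acetyl group: N1 carries a methyl group and the acetyl group, whose carbonyl carbon is C5, while N4 carries an ethyl group and is drawn with a double bond to the central carbon C7. In the hydrogen member and in the 3-furyl member alike, the bond C5-N4 forms and the bond C5-N1 breaks, and the acetyl group passes from N1 to N4. In the same step N1-C7 rises to a double bond and C7-N4 drops to a single bond. C5 stays bonded to its methyl group and its oxygen atom. The one group that is changed is the substituent on C7: a hydrogen atom in the hydrogen member, a 3-furyl group in the 3-furyl member. The 3-furyl group is a five-membered ring holding one oxygen atom. C7 holds neither of the bonds that form or break; it is bonded to N1 and to N4, the two atoms where those bonds change, and it stands two bonds from C5. Each product is an isomer of its reactant and again an amidine: N4 carries the ethyl and acetyl groups, and N1 carries the methyl group and is drawn with the double bond to C7.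

No structure is optimised anew for either level: the geometries are those of B3LYP-D3(BJ)/def2-SVP; the numbers compared are electronic energies in the gas phase; no lower barrier is named where the two lie within 1.0 kcal/mol; a barrier means, for both members, the height above the reactant at its lowest located minimum.

At B3LYP/def2-SVP the calculation gives 41.4 kcal/mol for the hydrogen member and 28.1 kcal/mol for the 3-furyl member; between the two lies a gap of 13.3 kcal/mol, the 3-furyl member being the lower.

For the hydrogen member the barrier at B3LYP-D3(BJ)/def2-SVP is 40.8 kcal/mol, for the 3-furyl member it is 29.1 kcal/mol: the two lie 11.7 kcal/mol apart, and the 3-furyl member has the lower barrier.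

Set against B3LYP/def2-SVP, B3LYP-D3(BJ)/def2-SVP moves the hydrogen member's barrier by -0.6 kcal/mol and the 3-furyl member's by +1.0 kcal/mol; taken as the 3-furyl member's barrier less the hydrogen member's, the gap is -13.3 kcal/mol at B3LYP/def2-SVP and -11.7 kcal/mol at B3LYP-D3(BJ)/def2-SVP, a move of 1.6 kcal/mol.

Over 71 counted pairs, made of 64 reactions of this class, a single barrier moves by a median of 0.6 kcal/mol, the gap of a pair by a median of 0.6 kcal/mol, signs left aside; eight of ten gaps keep within 0.9 kcal/mol; the order that is called at B3LYP/def2-SVP, in 52 pairs, stands at B3LYP-D3(BJ)/def2-SVP in 48, is turned round in none and is too close to call in 4; this pair is one of those counted.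

Where a further pair of the class comes in, the estimate of the gap at B3LYP-D3(BJ)/def2-SVP is the gap at B3LYP/def2-SVP, to within 0.9 kcal/mol in eight cases of ten; against a gap's 0.6 kcal/mol, a barrier's own median move is 0.6 kcal/mol: no more; what is counted is how the change of level carries through a pair, not the error of either level.

This pair's own move of the gap, 1.6 kcal/mol, lies beyond the 0.9 kcal/mol of eight in ten; the pair's order holds: the 3-furyl member has the lower barrier at B3LYP/def2-SVP and at B3LYP-D3(BJ)/def2-SVP.

How often such an estimate holds was counted on some computed cases of the class; for further cases it may hold less often.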